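We put the step on the board: `C1COC([c:3]2[cH:12][cH:8][cH:7][c:11]([O:2][CH2:1][CH:4]=[CH2:6])[cH:13]2)O1>>C1COC([C:3]2=[CH:12][CH:8]=[CH:7][C:11](=[O:2])[C@@H:13]2[CH2:6][CH:4]=[CH2:1])O1`. The ether oxygen O2 sits on ring carbon C11 and carries the allyl chain, with C1 attached to oxygen and C6 at the far alkene end. The cyclic acetal sits on ring carbon C3. Between those two substituted carbons lies C13, which still has its hydrogen. Reading across the arrow, we see that C13-C6 forms and O2-C1 breaks. C11-O2 rises to a double bond, C1-C4 rises to a double bond, and C4-C6 drops to a single bond. The ring on the right is now a dienone, and C13 carries the allyl group.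

As drawn, from left to right, this step is a Claisen-type [3,3]-sigmatropic rearrangement of an allyl vinyl or allyl aryl ether, sulfide or amine.

The forecaster reasoned that the ring must give up its aromatic sextet on the way up. It reasoned that this loss would make the step slow. The forecaster expected the dienone to lie above the ether, since the new carbon-oxygen double bond and the new carbon-carbon bond would repay only part of the loss. The forecaster thought the acetal on neighbouring C3 would push both numbers up a little.

Now we turn to the climb itself. What follows is electronic energy at ωB97M-V/def2-TZVP on geometries from B3LYP-D3(BJ)/def2-SVP in the gas phase, with each barrier counted from the reactant at its lowest located minimum, wherever nothing else is named. For this saddle point we have a barrier of 39.6 kcal/mol at ωB97M-V/def2-TZVP//B3LYP-D3(BJ)/def2-SVP in the gas phase, in electronic energy, above the reactant at its lowest located minimum. The blind forecast of 33.0 kcal/mol for the barrier in electronic energy above the reactant at its lowest located minimum at ωB97M-V/def2-TZVP//B3LYP-D3(BJ)/def2-SVP in the gas phase proved 6.6 kcal/mol too low.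

That barrier is still a bare electronic one, so let us walk through the other kinds of energy. Zero-point energy is the energy of vibration that a molecule keeps even in its lowest vibrational state. With that term included, the calculation gives a barrier of 38.2 kcal/mol at ωB97M-V/def2-TZVP//B3LYP-D3(BJ)/def2-SVP in the gas phase, in electronic energy with zero-point energy, above the reactant at its lowest located minimum. Enthalpy comes next, with a barrier of 37.8 kcal/mol at ωB97M-V/def2-TZVP//B3LYP-D3(BJ)/def2-SVP in the gas phase, in enthalpy, above the reactant at its lowest located minimum. Free energy brings us to a barrier of 39.5 kcal/mol at ωB97M-V/def2-TZVP//B3LYP-D3(BJ)/def2-SVP in the gas phase, in free energy (harmonic, 1 atm), above the reactant at its lowest located minimum. Treating the low modes differently, we reach a barrier of 38.9 kcal/mol at ωB97M-V/def2-TZVP//B3LYP-D3(BJ)/def2-SVP in the gas phase, in free energy (low modes after Grimme, 1 atm), above the reactant at its lowest located minimum. The standard state is our next change, and here we write down a barrier of 39.5 kcal/mol at ωB97M-V/def2-TZVP//B3LYP-D3(BJ)/def2-SVP in the gas phase, in free energy (harmonic, 1 M), above the reactant at its lowest located minimum. Its partner with the low modes treated as before is a barrier of 38.9 kcal/mol at ωB97M-V/def2-TZVP//B3LYP-D3(BJ)/def2-SVP in the gas phase, in free energy (low modes after Grimme, 1 M), above the reactant at its lowest located minimum.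

The geometry's own level offers the same comparison. There, the barrier, counted from the reactant at its lowest located minimum, falls by 1.4 kcal/mol when electronic energy with zero-point energy takes the place of electronic energy at B3LYP-D3(BJ)/def2-SVP in the gas phase. Likewise, the barrier, counted from the reactant at its lowest located minimum, falls by 1.8 kcal/mol when enthalpy takes the place of electronic energy at B3LYP-D3(BJ)/def2-SVP in the gas phase. For free energy, the barrier, counted from the reactant at its lowest located minimum, moves by 0.7 kcal/mol when free energy (low modes after Grimme, 1 atm) takes the place of electronic energy at B3LYP-D3(BJ)/def2-SVP in the gas phase: the two values count as about the same.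

Next we keep the geometries and change the level. On the geometries optimised at B3LYP-D3(BJ)/def2-SVP, the saddle point's and those of the minima on both sides, the barrier in electronic energy above the reactant at its lowest located minimum in the gas phase comes to 33.0 kcal/mol at B3LYP-D3(BJ)/def2-SVP, 34.8 kcal/mol at B3LYP/6-31G(d), 36.5 kcal/mol at PBE0-D3(BJ)/def2-SVP, 38.2 kcal/mol at ωB97X-D/6-311+G(d,p) and 39.6 kcal/mol at ωB97M-V/def2-TZVP. We can take these one at a time. From B3LYP-D3(BJ)/def2-SVP to B3LYP/6-31G(d)//B3LYP-D3(BJ)/def2-SVP the barrier, counted from the reactant at its lowest located minimum, rises by 1.8 kcal/mol; both barriers are in electronic energy in the gas phase. From B3LYP-D3(BJ)/def2-SVP to PBE0-D3(BJ)/def2-SVP//B3LYP-D3(BJ)/def2-SVP the barrier, counted from the reactant at its lowest located minimum, rises by 3.5 kcal/mol; both barriers are in electronic energy in the gas phase. From B3LYP-D3(BJ)/def2-SVP to ωB97X-D/6-311+G(d,p)//B3LYP-D3(BJ)/def2-SVP the barrier, counted from the reactant at its lowest located minimum, rises by 5.2 kcal/mol; both barriers are in electronic energy in the gas phase.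

The step leads to the dienone `C=CC[C@H]1C(=O)C=CC=C1C1OCCO1`. The path closes with an 8.6 kcal/mol reaction energy at ωB97M-V/def2-TZVP//B3LYP-D3(BJ)/def2-SVP in the gas phase, in electronic energy, between the minima at the two ends of the path. The geometry's level gives an 8.8 kcal/mol reaction energy at B3LYP-D3(BJ)/def2-SVP in the gas phase, in electronic energy, between the minima at the two ends of the path. The step also has an 8.3 kcal/mol reaction energy at ωB97M-V/def2-TZVP//B3LYP-D3(BJ)/def2-SVP in the gas phase, in electronic energy, between the reactant and the product, each at its lowest located minimum. The blind forecast of 7.0 kcal/mol for the reaction energy in electronic energy between the reactant and the product, each at its lowest located minimum at ωB97M-V/def2-TZVP//B3LYP-D3(BJ)/def2-SVP in the gas phase proved 1.3 kcal/mol too low, which counts as a hit.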